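Read the two partners as drawn. In `C[C:4]#[N+:9][O-:7]` the carbon C4 carries a methyl group and is triply bonded to N9, which bears a formal positive charge; O7 sits at the end with a formal negative charge. In `CC(=O)O[CH:1]=[C:3](C)C` the alkene carbon C1 carries one hydrogen and the oxygen of an acetate group, while C3 carries two methyl groups. The product is `CC(=O)O[C@@H:1]1[O:7][N:9]=[C:4](C)[C:3]1(C)C`, a five-membered ring as drawn.

To get there, C4-C3 forms and O7-C1 forms. In the drawing C4-N9 drops to a double bond and C3-C1 drops to a single bond. The acetate-bearing carbon ends up attached to two oxygens, and the carbon with the two methyl groups becomes quaternary, next to the methyl-bearing C4. At the saddle point the reacting atoms form a ring of five atoms. The saddle point and the minima on both sides were optimised at B3LYP-D3(BJ)/def2-SVP, and every other level is a single point on those geometries.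

A synthetic chemist who reads a barrier in a paper reads a barrier at some level. How high is this one at the level of the geometries? What does going to each of the other levels do to it? What does the dispersion term contribute?

A convention is needed before any energy: barriers are counted from the separated molecules; unless something else is named they are given in electronic energy, in the gas phase, at B3LYP-D3(BJ)/def2-SVP.

The shifts come before the barriers, starting with the levels that keep the same functional name. The dispersion term is taken by itself: at B3LYP-D3(BJ)/def2-SVP, in electronic energy, the D3(BJ) dispersion term lowers the barrier, counted from the separated molecules, by 8.2 kcal/mol. Then comes a level with another basis set: in electronic energy in the gas phase, the change from B3LYP-D3(BJ)/def2-SVP to B3LYP/6-31G(d)//B3LYP-D3(BJ)/def2-SVP raises the barrier, counted from the separated molecules, by 7.1 kcal/mol (this shift includes the effect of dropping the dispersion correction). Next in line is a level that keeps both the basis set and the dispersion term: in electronic energy in the gas phase, the change from B3LYP-D3(BJ)/def2-SVP to PBE0-D3(BJ)/def2-SVP//B3LYP-D3(BJ)/def2-SVP moves the barrier, counted from the separated molecules, by 0.7 kcal/mol, which counts as about the same. Two levels with the triple-zeta basis set remain. For one of them, in electronic energy in the gas phase, the change from B3LYP-D3(BJ)/def2-SVP to M06-2X/def2-TZVP//B3LYP-D3(BJ)/def2-SVP raises the barrier, counted from the separated molecules, by 7.7 kcal/mol. For the other, in electronic energy in the gas phase, the change from B3LYP-D3(BJ)/def2-SVP to ωB97X-D/def2-TZVP//B3LYP-D3(BJ)/def2-SVP raises the barrier, counted from the separated molecules, by 6.9 kcal/mol.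

Now the barriers themselves, as somebody quoting them from a paper meets them: on the geometries optimised at B3LYP-D3(BJ)/def2-SVP, the saddle point's and those of the minima on both sides, the barrier in electronic energy above the separated molecules in the gas phase comes to 12.6 kcal/mol at B3LYP-D3(BJ)/def2-SVP, 19.7 kcal/mol at B3LYP/6-31G(d), 20.8 kcal/mol at B3LYP/def2-SVP, 20.3 kcal/mol at M06-2X/def2-TZVP, 13.3 kcal/mol at PBE0-D3(BJ)/def2-SVP and 19.5 kcal/mol at ωB97X-D/def2-TZVP.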